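`C[C:5](C)=[NH:3].CO[C:1](=O)[O:2]C`

Two methyl groups sit on C5 of `C[C:5](C)=[NH:3]`, and a double bond joins C5 to N3, which bears one hydrogen. In `CO[C:1](=O)[O:2]C` the carbon C1 bears a doubly bonded oxygen and two methoxy groups, and O2 is the oxygen of one of these methoxy groups.

What do the two molecules become? The product as drawn is `CO[C:1](=O)[NH:3][C:5](C)(C)[O:2]C`. In it N3 stands between C1 and C5, and C5 bears its two methyl groups and the methoxy group that came from C1.

Which bonds change? N3-C1 forms and C5-O2 forms. C1-O2 breaks. C5-N3 drops to a single bond.

What shape does the saddle point of this step have? In the calculation the reacting atoms form a ring of four atoms there, running from N3 through C1 and O2 to C5. This saddle point and the minima on both sides were optimised at B3LYP-D3(BJ)/def2-SVP in the gas phase. The other levels, B3LYP/def2-SVP, M06-2X/def2-TZVP and ωB97M-V/def2-TZVP, are single points on those geometries.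

How far does the barrier of this one saddle point differ from level to level? Energies are given in electronic energy at B3LYP-D3(BJ)/def2-SVP in the gas phase, unless something else is named, and a barrier is counted from the separated molecules. The first thing to ask about is the dispersion term within the geometry's own level. At B3LYP-D3(BJ)/def2-SVP, in electronic energy, the D3(BJ) dispersion term lowers the barrier, counted from the separated molecules, by 6.9 kcal/mol.

And what of the two remaining single points? Each carries a shift of its own. Going from B3LYP-D3(BJ)/def2-SVP to M06-2X/def2-TZVP//B3LYP-D3(BJ)/def2-SVP, in electronic energy in the gas phase, raises the barrier, counted from the separated molecules, by 9.0 kcal/mol. Alongside it, going from B3LYP-D3(BJ)/def2-SVP to ωB97M-V/def2-TZVP//B3LYP-D3(BJ)/def2-SVP, in electronic energy in the gas phase, raises the barrier, counted from the separated molecules, by 6.3 kcal/mol.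

How high, then, is the barrier at each level? With the saddle point and the minima on both sides kept as optimised at B3LYP-D3(BJ)/def2-SVP, the barrier in electronic energy above the separated molecules in the gas phase comes to 36.6 kcal/mol at B3LYP-D3(BJ)/def2-SVP, 43.5 kcal/mol at B3LYP/def2-SVP, 45.6 kcal/mol at M06-2X/def2-TZVP and 42.9 kcal/mol at ωB97M-V/def2-TZVP.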